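`C[C:2]#[N+:6][O-:4].c1coc([CH:9]=[S:7])n1`

The ring in which the bonds change has five atoms: C2, N6 and O4 from one molecule, S7 and C9 from the other. Drawn for the methyl member, the reaction is `C[C:2]#[N+:6][O-:4].c1coc([CH:9]=[S:7])n1>>C[C:2]1=[N:6][O:4][C@@H:9](c2ncco2)[S:7]1`. It pays to read the two partners separately. In `C[C:2]#[N+:6][O-:4]` the three atoms C2, N6 and O4 make an open chain, with a triple bond between C2 and N6, a formal positive charge on N6 and a formal negative charge on O4. In `c1coc([CH:9]=[S:7])n1` the carbon C9 carries one hydrogen and an oxazole ring, and it is double-bonded to S7. This second partner is the same in all four members.

Two new bonds form, C2-S7 and O4-C9, and they join the ends of the chain to the two ends of the carbon-sulfur double bond. C2-N6 drops to a double bond, and S7-C9 drops to a single bond. The bond between N6 and O4 is drawn single on both sides, and the drawing alone says nothing about it. The formal charges are gone in the product as drawn, `C[C:2]1=[N:6][O:4][C@@H:9](c2ncco2)[S:7]1`, where N6 has a double bond to C2 and a single bond to O4. C9 ends as a ring carbon bearing hydrogen, the oxazole ring, O4 and S7. Each member is one reaction step.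

What varies is the group on C2. The four chain partners are `C[C:2]#[N+:6][O-:4]` for the methyl member, `[O-:4][N+:6]#[C:2]Cl` for the chloro member, `[CH:2]#[N+:6][O-:4]` for the hydrogen member and `[O-:4][N+:6]#[C:2]Br` for the bromo member. The group stands directly on an atom of the ring and stays outside it, as the chloro product `Cl[C:2]1=[N:6][O:4][C@@H:9](c2ncco2)[S:7]1` shows. Along the chain, N6 lies between C2 and O4, and the group sits at the C2 end, on the carbon that takes up S7. As drawn, the members fall into three kinds: in the chloro and bromo members a halogen atom is bound to C2, in the methyl member a carbon atom, and in the hydrogen member a hydrogen atom.

Three questions are open. How high is the barrier for each member? How far have the two new bonds come at the transition state? And which other quantity changes from member to member along with the barrier? The discussion sets one quantity at a time beside the barriers, and whatever it reports concerns these four members alone, with no cause attached.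

For the energies that now enter, barriers are counted from the separated molecules; unless something else is named they are given in electronic energy, in the gas phase, at ωB97M-V/def2-TZVP//B3LYP-D3(BJ)/def2-SVP. Set side by side, the four members come out in rising order of the barrier in electronic energy above the separated molecules at ωB97M-V/def2-TZVP//B3LYP-D3(BJ)/def2-SVP in the gas phase: the chloro member, 1.4 kcal/mol; the bromo member, 2.5 kcal/mol, and the methyl member, 2.7 kcal/mol, about the same; the hydrogen member, 5.2 kcal/mol. For the series as a whole the calculation has a range of 3.8 kcal/mol between the lowest and the highest value of the barrier in electronic energy above the separated molecules at ωB97M-V/def2-TZVP//B3LYP-D3(BJ)/def2-SVP in the gas phase in the series. Beside it stands a range of 4.1 kcal/mol between the lowest and the highest value of the barrier in electronic energy above the separated molecules at B3LYP-D3(BJ)/def2-SVP in the gas phase in the series.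

The second question needs a convention: the bond orders are of Wiberg's kind, in the IAO basis and the charges are IAO charges, at B3LYP-D3(BJ)/def2-SVP. On that footing, the transition state is early in all four members. Taking the members in turn, C2-S7 has covered 30% of the way to its product bond order at the transition state of the methyl member, and O4-C9 has covered 20% of the way to its product bond order. Next, C2-S7 has covered 22% of the way to its product bond order at the transition state of the chloro member, and O4-C9 has covered 14% of the way to its product bond order. In the optimised structures, C2-S7 has covered 30% of the way to its product bond order at the transition state of the hydrogen member, and O4-C9 has covered 17% of the way to its product bond order. Then C2-S7 has covered 25% of the way to its product bond order at the transition state of the bromo member, and O4-C9 has covered 15% of the way to its product bond order.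

The third question is best put to one quantity at a time, beginning at the atom that bears the group. Does the C2-S7 distance at the transition state go along with the barrier? In rising order of the length of C2-S7 at the transition state: the hydrogen member, 2.36 Å, and the methyl member, 2.37 Å, about the same; the bromo member, 2.44 Å; the chloro member, 2.48 Å. Among the four members, in every pair that differs in both, the lower barrier in electronic energy above the separated molecules at ωB97M-V/def2-TZVP//B3LYP-D3(BJ)/def2-SVP in the gas phase goes with the longer C2-S7 distance at the transition state; in one further pair the barrier differs though that distance does not. The second new bond has distances of its own. In rising order of the length of O4-C9 at the transition state: the methyl member, 2.40 Å; the hydrogen member, 2.51 Å, and the bromo member, 2.53 Å, about the same; the chloro member, 2.57 Å.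

Does the charge on C2 at the transition state go along with the barrier? In rising order of the charge on C2 at the transition state: the hydrogen member, -0.14 e, and the bromo member, -0.12 e, about the same; the chloro member, -0.06 e; the methyl member, 0.05 e. Among the four members, in three of the four pairs that differ in both, the lower barrier in electronic energy above the separated molecules at ωB97M-V/def2-TZVP//B3LYP-D3(BJ)/def2-SVP in the gas phase goes with the more positive charge on C2 at the transition state, in the other one with the more negative; in one further pair the barrier differs though that charge does not. Now the reaction energies. In rising order of the reaction energy in electronic energy between the separate, relaxed molecules of the two sides at ωB97M-V/def2-TZVP//B3LYP-D3(BJ)/def2-SVP in the gas phase: the chloro member, -53.3 kcal/mol; the bromo member, -50.7 kcal/mol; the methyl member, -45.0 kcal/mol, and the hydrogen member, -44.5 kcal/mol, about the same. Among the four members, in every pair that differs in both, the lower barrier in electronic energy above the separated molecules at ωB97M-V/def2-TZVP//B3LYP-D3(BJ)/def2-SVP in the gas phase goes with the lower reaction energy between the separate, relaxed molecules of the two sides; in one further pair the barrier differs though the reaction energy does not.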